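Which bonds have to be made, and which broken, in `CC(=O)[N-:1][N+:8](C)=[CH2:7].COC[C:3]#[CH:6]>>COC[C:3]1=[CH:6][CH2:7][N:8](C)[N:1]1C(C)=O`?

As drawn, from left to right, this step is a 1,3-dipolar cycloaddition of an azomethine imine to an alkyne.

Two bonds form: C7-C6 and N1-C3. No bond breaks outright in the drawing. C7-N8 drops to a single bond, and C6-C3 drops from a triple to a double bond.

What is the molecule on the left that brings C7 and N1? It is the azomethine imine, an open chain of three atoms, C7, N8 and N1. C7 is its methylene end, joined by a double bond to N8, which bears a formal positive charge and a methyl group. N1, at the other end, bears a formal negative charge and an acetyl group.

What is its partner? It is a terminal alkyne. C6 is the end carbon and keeps its hydrogen, while C3 carries the methoxymethyl group.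

Which atom meets which? The methylene end C7 bonds to the hydrogen-bearing C6, and the acetyl-bearing N1 bonds to C3, the carbon with the methoxymethyl group.

What stands on the right? It is a single neutral molecule, a five-membered ring with two adjacent nitrogens and one carbon-carbon double bond. The formal charges of N1 and N8 are gone.

Both reaction energies are differences between the separate, relaxed molecules of the two sides, product side less reactant side; geometries, harmonic frequencies and energies are all computed at B3LYP-D3(BJ)/def2-SVP in the gas phase; throughout this class two molecules become one. The electronic reaction energy of this step, -66.9 kcal/mol, becomes -62.6 kcal/mol with zero-point energy: the correction amounts to +4.3 kcal/mol. The correction is a change in zero-point energy, the energy that every vibration keeps even at absolute zero: where two molecules join, part of their translation and rotation turns into new vibrations, which add to the product side's zero-point energy. Whatever the class, over 22,029 computed steps in which two molecules become one, the largest with 28 non-hydrogen atoms, +4.5 kcal/mol is the median correction, and from +3.4 kcal/mol to +5.6 kcal/mol lie four in five; a step of an unknown class can go by this: add 4.5 kcal/mol to its electronic reaction energy, give or take 1.1 kcal/mol. That count is mostly of cycloadditions, though, and a whole class of any kind can lie outside its margin. Set apart as this class, 137 counted steps show a median correction of +4.4 kcal/mol, with +4.0 kcal/mol to +4.7 kcal/mol for four in five; this step lies inside that range. To estimate the reaction energy with zero-point energy of a further step of this class, add 4.4 kcal/mol to its electronic reaction energy and allow 0.4 kcal/mol, as far as that range reaches from the median; neither margin says how accurate a reaction energy is at this level: each measures the spread of the correction. This step by the coarser rule: -62.4 kcal/mol, against -62.6 kcal/mol from the calculation, a gap of 0.2 kcal/mol, inside that rule's margin of 1.1 kcal/mol. The class's rule yields -66.9 kcal/mol plus 4.4 kcal/mol, that is -62.5 kcal/mol, and leaves 0.1 kcal/mol to the computed -62.6 kcal/mol: inside the class's margin of 0.4 kcal/mol; of the two the class's rule lands nearer.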